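`C[N+:3](=[CH2:7])[N-:8]C(=O)C(F)(F)F.C/[CH:4]=[CH:9]\OC(F)(F)F>>C[N:3]1[CH2:7][C@H:4](C)[C@H:9](OC(F)(F)F)[N:8]1C(=O)C(F)(F)F`

`C[N+:3](=[CH2:7])[N-:8]C(=O)C(F)(F)F.C/[CH:4]=[CH:9]\CC#N>>C[N:3]1[CH2:7][C@H:4](C)[C@H:9](CC#N)[N:8]1C(=O)C(F)(F)F`

As drawn, from left to right, either reaction is a 1,3-dipolar cycloaddition of an azomethine imine to an alkene.

Common to the trifluoromethoxy member and the cyanomethyl member is the azomethine imine, a chain of C7, N3 and N8. Its methylene carbon C7 is double-bonded to N3; N3 carries a methyl group and a formal positive charge; N8 carries a formal negative charge and a trifluoroacetyl group. The other molecule in each reaction is an alkene with the double bond C4-C9, and C4 carries a methyl group. In both reactions two bonds form, C7-C4 and N8-C9. C7-N3 drops to a single bond, and C4-C9 drops to a single bond.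

The one group that is changed stands on C9, an atom that takes a new bond in the reaction. In the trifluoromethoxy member, C9 is bonded to the oxygen of a trifluoromethoxy group, and that oxygen also carries a trifluoromethyl group. In the cyanomethyl member, C9 is bonded to the methylene carbon of a cyanomethyl group, and that carbon also carries a cyano group.

Each product is a neutral, saturated five-membered ring with two adjacent nitrogen atoms and three carbon atoms. Around the ring, N3 is bonded to C7, C7 to C4, C4 to C9, C9 to N8, and N8 back to N3. The methyl group stays on N3, the trifluoroacetyl group on N8 and the other methyl group on C4, and C9 bears the changed group.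

The kind of energy and the medium stay the same throughout: electronic energy, in the gas phase; two barriers that lie 1.0 kcal/mol or less apart count as too close to call; both levels use one set of geometries, optimised at B3LYP-D3(BJ)/def2-SVP; a barrier means, for both members, the height above the separated molecules. For the trifluoromethoxy member the barrier at B3LYP/def2-SVP is 16.4 kcal/mol, for the cyanomethyl member it is 14.3 kcal/mol: the cyanomethyl member has the lower barrier, by 2.1 kcal/mol. The trifluoromethoxy member comes to a barrier of 7.0 kcal/mol at B3LYP-D3(BJ)/def2-SVP, the cyanomethyl member to one of 2.3 kcal/mol: the cyanomethyl member has the lower barrier, by 4.7 kcal/mol. Set against B3LYP/def2-SVP, B3LYP-D3(BJ)/def2-SVP moves the trifluoromethoxy member's barrier by -9.4 kcal/mol and the cyanomethyl member's by -12.0 kcal/mol: the gap (the cyanomethyl member's barrier less the trifluoromethoxy member's) goes from -2.1 kcal/mol to -4.7 kcal/mol and so moves by 2.6 kcal/mol. Taking the counted pairs of the class together, 105 pairs of 134 reactions, the same change of level moves a barrier by 9.3 kcal/mol in the median and a pair's gap by 0.8 kcal/mol, sizes without sign; eight of ten gaps move by 1.3 kcal/mol or less; the order that is called at B3LYP/def2-SVP, in 74 pairs, stands at B3LYP-D3(BJ)/def2-SVP in 65, is turned round in none and is too close to call in 9; the class's count takes in this pair too. As for a further pair of this class, the gap at B3LYP/def2-SVP carries over to B3LYP-D3(BJ)/def2-SVP as it is, within 1.3 kcal/mol in eight cases of ten; a barrier by itself moves by 9.3 kcal/mol in the median, at least twice as far as a gap (0.8 kcal/mol); the 1.3 kcal/mol comes from the spread of the gaps' moves and says nothing of the error of either level. With 2.6 kcal/mol, the move of this pair's gap lies beyond the allowance of 1.3 kcal/mol; the cyanomethyl member has the lower barrier at B3LYP/def2-SVP and at B3LYP-D3(BJ)/def2-SVP alike: the order holds.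

How often such an estimate holds was counted on some computed cases of the class; for further cases it may hold less often.

With the geometries unchanged, a better level, ωB97M-V/def2-TZVP, gives barriers of 14.1 kcal/mol for the trifluoromethoxy member and 9.8 kcal/mol for the cyanomethyl member.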